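In `CCC(=O)[C:8]1=[CH:6][CH2:7][N:1]=[N:5][C@@H:4]1C>>CCC(=O)/[C:8]([CH:6]=[CH2:7])=[CH:4]\C.[N:1]#[N:5]`, the bonds that have to be broken are C7-N1 and C4-N5. The step drawn here, read from left to right, is a retro-Diels-Alder loss of dinitrogen from a 3,6-dihydropyridazine to a diene. The reactant is a six-membered ring of C8, C6, C7, N1, N5 and C4, with double bonds drawn at N5-N1 and C6-C8. C7 is a methylene carbon bonded to N1 and C6. C4 is a stereocentre: it carries one hydrogen and a methyl group and is bonded to N5 and C8. C8 carries a propanoyl group, attached through its carbonyl carbon. No bond has to be made between atoms that start apart. C7-C6 rises to a double bond, C8-C4 rises to a double bond, and C6-C8 drops to a single bond. N5-N1 rises to a triple bond, and these two nitrogens leave as dinitrogen. The other product is an open-chain diene with a terminal methylene at C7. In it, C8 bears the propanoyl group, and C4, now bearing one hydrogen and the methyl group, is no longer a stereocentre. A barrier is counted from the reactant at its lowest located minimum; the geometries are those optimised in the gas phase, and a solvent model enters by single-point energies on them; the level is B3LYP-D3(BJ)/def2-SVP throughout, and the kind of energy is electronic. This step's barrier stands at 13.8 kcal/mol in a conductor-like polarizable continuum model of acetonitrile and at 14.5 kcal/mol in the SMD (solvation model based on density) continuum model of acetonitrile, a shift of +0.7 kcal/mol with the change of model. Among the steps counted for the class, 345 in all, eight of ten shifts lie from +0.5 kcal/mol to +0.9 kcal/mol, around a median of +0.7 kcal/mol; this step is one of the counted; it lies within that span. When a further step of the class is taken up, the class's rule gives that step's barrier in the SMD model of acetonitrile as the one in the conductor-like model of acetonitrile plus 0.7 kcal/mol; the margin on that is 0.2 kcal/mol, the span's greatest distance from the median; the margin is as wide as the shift scatters in the class and says nothing of a model's accuracy. Put to this step, the rule gives 13.8 kcal/mol plus 0.7 kcal/mol, or 14.5 kcal/mol: to the tenth the barrier computed in the SMD model of acetonitrile; the barrier in the conductor-like model of acetonitrile, left as it is, lies 0.7 kcal/mol from the value computed in the SMD model of acetonitrile.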